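The question: for the step `CCC(=O)[C:6]1=[C:3](OC)[CH2:4][S:1](=O)(=O)[CH2:9]1>>CCC(=O)[C:6]([C:3](OC)=[CH2:4])=[CH2:9].O=[S:1]=O`, which bonds change, where on the path does the transition state lie, and how high is the barrier?

In the reactant, C6 carries a propanoyl group through its ketone carbon and C3 carries a methoxy group through oxygen, and these two carbons share the double bond of the ring. Next to them stand two methylene carbons: C4 is joined to C3, and C9 is joined to C6. Both methylene carbons are bonded to S1, which bears two oxo oxygens. The ring holds five atoms, namely S1, C4, C3, C6 and C9. On the right of the arrow, the propanoyl group still stands on C6 and the methoxy group still stands on C3, while C4 and C9 are the methylene ends of a diene. The diene chain runs C4, C3, C6, C9. Sulfur leaves with its two oxygens. Reading the two sides against each other gives the list of changes: C4-S1 breaks and C9-S1 breaks, C4-C3 rises to a double bond, C6-C9 rises to a double bond, and C3-C6 drops to a single bond.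

As drawn, from left to right, this step is a cheletropic loss of sulfur dioxide from a 3-sulfolene to a diene.

From the structures alone, the path should run in one stage, with a single transition state and no intermediate. The forecaster reasoned that the two bonds to S1 need not break in step. The forecaster reasoned that a carbon leaving sulfur would take on carbanion-like character. For C9 that charge would be allylic to C6, and the forecaster mistakenly took it to be conjugated on into the ketone carbonyl, which a charge at C4 can reach but one at C9 cannot; on that premise, it reasoned, stretching C9-S1 should cost little. For C4 the charge would sit allylic to C3, where the methoxy group should push electron density toward it and make it less welcome. The forecaster concluded that C9-S1 would run ahead of C4-S1. The forecaster pictured both carbon-sulfur distances stretched at the transition state, which would lie roughly midway between the closed ring and the separated fragments. From its mistaken premise about conjugation, it reasoned that the ketone should lower the barrier somewhat by helping the cleavage of C9-S1. It thought that the intrinsic cost of breaking carbon-sulfur bonds would remain.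

Now to the calculation. Barriers are counted from the minimum at the reactant end of the path; unless something else is named they are given in electronic energy, in the gas phase, at B3LYP-D3(BJ)/def2-SVP. Bond orders are Wiberg bond orders in the IAO basis.

Going along the path from the reactant end, the things to look at are the lengths and orders of C4-S1 and C9-S1. On the climb, at 26% of the stretch of the path in which the bonds change the electronic energy at B3LYP-D3(BJ)/def2-SVP in the gas phase is 13.3 kcal/mol above the minimum at the reactant end of the path, with C4-S1 at 1.93 Å (bond order 0.65), C9-S1 at 2.08 Å (0.57).

The next place to look is the top of the profile: where does it lie? The transition state comes at 50% of the stretch of the path in which the bonds change. The height of that saddle point is an 18.6 kcal/mol barrier in electronic energy above the minimum at the reactant end of the path at B3LYP-D3(BJ)/def2-SVP in the gas phase. Beside it stands a 31.9 kcal/mol barrier in electronic energy above the minimum at the reactant end of the path at ωB97M-V/def2-TZVP//B3LYP-D3(BJ)/def2-SVP in the gas phase. On the height itself, the blind forecast of 33.0 kcal/mol for the barrier in electronic energy above the minimum at the reactant end of the path at B3LYP-D3(BJ)/def2-SVP in the gas phase was 14.4 kcal/mol too high. For the place of the saddle point, the blind forecast that the transition state would be central holds: judged by how far the bond changes have come, the transition state is central. The forecast that the path would run in one stage holds: the path has a single stage.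

Do C4-S1 and C9-S1 change together or one after the other? C4-S1 is half changed at 57% of the stretch of the path in which the bonds change, and C9-S1 is half changed at 44% of that stretch. The blind forecast that C9-S1 would change before C4-S1 along the path has the numbers leaning its way: they put C9-S1 ahead, though not by enough on every measure for a firm call.

Past the top of the profile, the two bonds to S1 stay in view. On the descent, at 75% of the stretch of the path in which the bonds change the electronic energy at B3LYP-D3(BJ)/def2-SVP in the gas phase is 13.6 kcal/mol above the minimum at the reactant end of the path, with C4-S1 at 2.36 Å (bond order 0.25), C9-S1 at 2.66 Å (0.11). At 75% of that stretch the path is not yet at its end: the energy there lies 18.2 kcal/mol above the minimum at the product end of the path. The step has a reaction energy of -4.6 kcal/mol in electronic energy between the minima at the two ends of the path at B3LYP-D3(BJ)/def2-SVP in the gas phase. Oxidised sulfur needs a larger basis than def2-SVP. This step's reaction energy is better taken from ωB97M-V/def2-TZVP, which on the same geometries gives +9.9 kcal/mol. In electronic energy the step is therefore uphill, not downhill.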